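Bonds to make and break, by label, in `CC(=O)c1cccc([C:3]#[N+:9][S-:5])c1.Br[C:7]#[CH:4]>>CC(=O)c1cccc(-[c:3]2[n:9][s:5][c:7](Br)[cH:4]2)c1`: C3-C4 and S5-C7 are the new ones, and nothing is marked as broken outright.

As drawn, from left to right, this step is a 1,3-dipolar cycloaddition of a nitrile sulfide to an alkyne.

Now the pieces, as drawn. The first molecule is a benzene ring with two substituents in a meta relationship: an acetyl group and the nitrile sulfide unit. C3 is the carbon attached to the ring. It carries a triple bond to N9, which has a formal plus charge. N9 in turn carries S5, which has a formal minus charge and no other neighbour. That makes a chain of three atoms with C3 and S5 at its ends.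

The second molecule is bromoacetylene: two carbons joined by the triple bond C4-C7, with the bromine on C7 and the hydrogen on C4. Nothing else sits on either carbon.

The pairing in the drawn product is specific: C3 bonds to C4, the carbon bearing hydrogen, and S5 bonds to C7, the carbon bearing bromine. C3-N9 and C4-C7 are both drawn triple on the left and appear as ring bonds on the right. The acetyl group and the benzene ring are drawn the same on both sides.

New in the product is a five-membered isothiazole ring made of C3, N9, S5, C7 and C4, with the formal charges gone. C3 bears the aryl group, C4 its hydrogen and C7 its bromine.

Both barriers count from the separated molecules, at B3LYP-D3(BJ)/def2-SVP in the gas phase, with geometries and harmonic frequencies of that level; in this class two molecules meet at the saddle point. Zero-point energy is what a molecule's vibrations keep at absolute zero; a barrier takes in its change from starting point to saddle point. In electronic energy 7.9 kcal/mol, with zero-point energy 8.2 kcal/mol: this reaction's correction comes to +0.3 kcal/mol. Four in five of 337 counted reactions of the class show a correction from +0.3 kcal/mol to +0.8 kcal/mol, median +0.5 kcal/mol. A margin of 0.3 kcal/mol around the electronic barrier plus 0.5 kcal/mol took in at least four in five of these reactions: keep it for a further reaction. Here: 8.4 kcal/mol by the sum, 8.2 kcal/mol by the calculation: 0.2 kcal/mol apart, inside the margin.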